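The bonds we have to deal with are written into this step, `COCC[CH2:5][C:6](C)(C)[S@:1](C)=[O:2]>>COCC[CH:5]=[C:6](C)C.C[S:1][OH:2]`: H5-O2 has to form, while H5-C5 and C6-S1 have to break. Let us read the structures slowly. On the left, S1 carries O2, a methyl group and C6. C6 bears two methyl groups, and its neighbour C5 carries H5 and the chain that ends in the methoxy group. H5 has to pass from C5 to O2, and S1 has to part from C6. On the right, C5-C6 rises to a double bond in `COCC[CH:5]=[C:6](C)C`, and S1-O2 drops to a single bond. S1 and O2 leave as `C[S:1][OH:2]`, with the former H5 on O2 and the methyl group still on S1.

The step drawn here, read from left to right, is a sulfoxide syn elimination.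

The saddle point and the minima on both sides were optimised at B3LYP-D3(BJ)/def2-SVP in the gas phase, and every other level here is a single point on those structures. Our questions are plain ones. How high does the saddle point stand above the reactant? What does a single point with another basis set give for this saddle point, and what does one with another functional and another basis set give? How far does each of those numbers lie from the one at the level of the optimisation?

For what now goes on the board, the level is B3LYP-D3(BJ)/def2-SVP in the gas phase, the energies are given in electronic energy and a barrier is counted from the reactant at its lowest located minimum, unless something else is named. For the climb to the saddle point, the calculation finds a barrier of 24.0 kcal/mol in electronic energy above the reactant at its lowest located minimum at B3LYP-D3(BJ)/def2-SVP in the gas phase. A single point with the same functional and another basis set returns a barrier of 29.4 kcal/mol in electronic energy above the reactant at its lowest located minimum at B3LYP-D3(BJ)/def2-TZVP//B3LYP-D3(BJ)/def2-SVP in the gas phase. On the same geometries, another functional with another basis set returns a barrier of 31.0 kcal/mol in electronic energy above the reactant at its lowest located minimum at M06-2X/6-311+G(d,p)//B3LYP-D3(BJ)/def2-SVP in the gas phase.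

Now the two ends of the step. The step as drawn carries a 14.3 kcal/mol reaction energy in electronic energy between the separate, relaxed molecules of the two sides at B3LYP-D3(BJ)/def2-SVP in the gas phase. Beside it on the board we write a 17.1 kcal/mol reaction energy in electronic energy between the separate, relaxed molecules of the two sides at B3LYP-D3(BJ)/def2-TZVP//B3LYP-D3(BJ)/def2-SVP in the gas phase. The third entry is an 11.8 kcal/mol reaction energy in electronic energy between the separate, relaxed molecules of the two sides at M06-2X/6-311+G(d,p)//B3LYP-D3(BJ)/def2-SVP in the gas phase.

Back to the barrier, and to how far each single point lies from the level of the optimisation. With B3LYP-D3(BJ)/def2-SVP as the reference, B3LYP-D3(BJ)/def2-TZVP//B3LYP-D3(BJ)/def2-SVP gives a barrier, counted from the reactant at its lowest located minimum, that is 5.4 kcal/mol higher, in electronic energy in the gas phase. For the remaining single point, with B3LYP-D3(BJ)/def2-SVP as the reference, M06-2X/6-311+G(d,p)//B3LYP-D3(BJ)/def2-SVP gives a barrier, counted from the reactant at its lowest located minimum, that is 7.0 kcal/mol higher, in electronic energy in the gas phase.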